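Note to self on the allyl ether `C=CCOc1ccccc1F` going to the dienone `C=CC[C@H]1C=CC=C(F)C1=O`, labelled `Fc1c[cH:3][cH:2][cH:9][c:1]1[O:8][CH2:7][CH:5]=[CH2:11]>>FC1=C[CH:3]=[CH:2][C@H:9]([CH2:11][CH:5]=[CH2:7])[C:1]1=[O:8]`.

On seeing the structures, the forecaster thought of a sigmatropic shift of the allyl group from oxygen to the free ortho carbon of the ring. The forecaster pictured six atoms taking part, with O8, C1 and C9 as one arm and C7, C5 and C11 as the other. It reasoned that the two arms would lie roughly parallel in a chair-like array.

The fluorine came next. The forecaster reasoned that the fluorine on the other ortho carbon would pull density from the oxygen and make it a slightly better leaving partner. It also thought that the same pull should leave the ring carbon a slightly poorer nucleophile. The forecaster concluded that the two effects would largely cancel, so that the barrier should sit where shifts of aryl allyl ethers usually sit. That place was expected to lie above the aliphatic case, because the forecaster reasoned that the stabilisation of the benzene ring would have to be given up on the way to the saddle point.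

On geometry, the forecaster argued that this same sacrifice should push bond formation at C9 somewhat along. It thought that the bond from oxygen to the allyl carbon would lengthen as the allyl group detaches. The forecaster judged that the two partial bonds would be alike in their degree of completion, so that the saddle point should be central on the path.

What can be read off the drawings: C9-C11 forms and O8-C7 breaks. C1-O8 rises to a double bond, and so does C7-C5. C5-C11 drops to a single bond. C9 ends up carrying a hydrogen and the allyl group, next to the new carbonyl carbon C1.

Now the calculation, geometry first. The saddle point is a chair in which six of the labelled atoms form the ring, and it has a single imaginary frequency of 362i cm-1. For the new carbon-carbon contact the optimised structure has C9-C11 at 2.21 Å at the transition state, against C9-C11 at 1.57 Å at the product end of the path. On that distance, the blind forecast of 2.20 Å for C9-C11 at the transition state is 0.01 Å shorter than the calculated value and counts as a hit. The ether bond starts with O8-C7 at 1.44 Å at the reactant end of the path and stands with O8-C7 at 2.15 Å at the transition state. The forecast of 1.95 Å for O8-C7 is 0.20 Å shorter than the calculated value.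

How far along is each bond? A convention before that: charges are IAO charges and bond orders are Wiberg bond orders in the IAO basis, at B3LYP-D3(BJ)/def2-SVP. The two partial bonds show a bond order of 0.37 for C9-C11 at the transition state and a bond order of 0.27 for O8-C7. In terms of progress, C9-C11 has covered 39% of the way to its product bond order, while O8-C7 has covered 70% of the way to its product bond order. Worth writing down for later: at the transition state, O8-C7 is further along than C9-C11. The two bonds are thus less alike in their degree of completion than the forecaster had expected. Averaged, the two forming and breaking bonds have made 55% of their change in bond order on average at the transition state. Regarding where the saddle point sits on the path, the blind forecast that the transition state would be central holds: the transition state is central.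

The charges on the ether oxygen are also worth keeping: O8 carries a charge of -0.34 e on O8 at the reactant end of the path and a charge of -0.43 e on O8 at the transition state.

Energies come at the end of these notes. The convention: unless something else is named, an energy here is a free energy (low modes after Grimme, 1 atm) at ωB97M-V/def2-TZVP on geometries from B3LYP-D3(BJ)/def2-SVP in the gas phase, and a barrier is counted from the minimum at the reactant end of the path. The dienone end of the path comes with a 9.3 kcal/mol reaction energy in free energy (low modes after Grimme, 1 atm) between the minima at the two ends of the path at ωB97M-V/def2-TZVP//B3LYP-D3(BJ)/def2-SVP in the gas phase. A look at the medium: going from the gas phase to the SMD (solvation model based on density) continuum model of acetonitrile at B3LYP-D3(BJ)/def2-SVP, in electronic energy, lowers the barrier, counted from the reactant at its lowest located minimum, by 1.4 kcal/mol. For the climb itself the calculation finds a barrier of 37.2 kcal/mol in free energy (low modes after Grimme, 1 atm) above the minimum at the reactant end of the path at ωB97M-V/def2-TZVP//B3LYP-D3(BJ)/def2-SVP in the gas phase. Set against that number, the blind forecast of 33.0 kcal/mol for the barrier in free energy (low modes after Grimme, 1 atm) above the minimum at the reactant end of the path at ωB97M-V/def2-TZVP//B3LYP-D3(BJ)/def2-SVP in the gas phase lies 4.2 kcal/mol under the calculated value.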